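Start with what is drawn: `C(#C/C=C\CCCC/C=C\C#C)C#C[C@@H](CCC#CC#C[C@@H](O)C[OH:8])O.C1N(CCC1)c1cc[n+:3]([C:5](C(C)C)=O)cc1.[C:6](=O)(C(C)C)[O-:9]>>C(C#C/C=C\CCCC/C=C\C#C)#C[C@@H](CCC#CC#C[C@H](C[O:8][C:5](C(C)C)=O)O)O.[OH:9][C:6](C(C)C)=O.C1CCN(c2cc[n:3]cc2)C1`. What happens here is an acyl transfer from an acyl pyridinium ion to an alcohol, with a carboxylate taking the proton. What can be read from these structures? The substrate ends in a primary hydroxyl group, whose oxygen is O8 and whose hydrogen is H8. In the isobutyryl pyrrolidinopyridinium, the carbonyl carbon C5 is bonded to the positively charged ring nitrogen N3. The isobutyrate carries its negative charge on O9, which is bonded to C6. In the products O8-C5 and H8-O9 are new bonds, and C5-N3 and O8-H8 are gone. Two things have to be known about this step: how high its barrier is, and where H8 stands between O8 and O9 at the transition state.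

The forecaster was shown the structures, the bonds that change, the method and what was asked, and no number. How high should the barrier be? The forecaster reasoned that electrostatic attraction should strongly stabilise the ion pair in the gas phase and raise the barrier measured from it. It reasoned that the transition state would stay compact and would keep much of that attraction. The forecaster expected the barrier to pay mainly for bending the carbonyl out of conjugation and for partly breaking the hydroxyl bond. And where should H8 stand? The forecaster argued that the acidity of the hydroxyl group would rise sharply once O8 was substantially bonded to C5. It expected H8 to stand past the midpoint and nearer O9, with O8-H8 stretched.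

What can test these expectations? Both energies and geometries were computed with OrbMol v2, which is a neural network potential. The potential imitates ωB97M-V with def2-TZVPD. A small network taught on like steps at the potential's target DFT level adjusted the electronic energies and left the geometries unchanged. The scale is gas-phase electronic energy, from the minimum at the start of the path; at the reactant end the molecules lie together as a single complex.

How high does the barrier lie, then? The calculation gives a 17.5 kcal/mol barrier; the blind guess of 12.0 kcal/mol for the barrier lies 5.5 kcal/mol under the calculated value. This step has a reaction energy that comes to -13.1 kcal/mol between the path's two minima, with the products still together as one complex. The start is one located arrangement of the partners, in one conformer, which need not be the lowest.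

Next, the heavy atoms: how far apart are O8 and C5 at the saddle, and what has become of the bond to the ring nitrogen? The reactant shows C5-N3 of length 1.46 Å at the path's start. The transition state has C5-N3 of length 1.51 Å at the transition state and O8-C5 at 2.07 Å at the saddle point. The product shows O8-C5 at 1.36 Å in the path's last minimum.

What bonding goes with these distances? GFN2-xTB provided the Wiberg bond orders. The transition state has O8-C5 with a bond order of 0.25 at the saddle point, C5-N3 with a bond order of 0.84 and O8-H8 with a bond order of 0.32. On the side of the carboxylate, the same structure has H8-O9 with a bond order of 0.51 and C6-O9 with a bond order of 1.26.

That leaves the proton, and each of its two distances needs its own check. The reactant has O8-H8 measuring 0.99 Å at the path's start. The optimised saddle point shows O8-H8 measuring 1.28 Å. The forecast of 1.30 Å for O8-H8 is 0.02 Å longer than the calculated value. What of the oxygen that receives H8? The product has H8-O9 measuring 0.98 Å at the path's product end. The saddle point places H8-O9 at 1.14 Å in the transition structure. Concerning that distance, the forecast of 1.14 Å for H8-O9 is exactly the calculated value. Zero-point energy is not part of the electronic energies, and a hydrogen moves in this step. At the end of this path the pyridine has left the carbon; a shallow tetrahedral adduct on the way is not ruled out at the reference level.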